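On the left of the step, the azide `N#CC[N:5]=[N+:8]=[N-:1]` carries a methylene group on N5, and that methylene bears a cyano group, while the alkyne `COC(=O)[C:3]#[C:4]C(F)(F)F` carries a methyl ester group on C3 and a trifluoromethyl group on C4. On the right stands `COC(=O)[c:3]1[n:1][n:8][n:5](CC#N)[c:4]1C(F)(F)F`. As drawn, from left to right, this step is a 1,3-dipolar cycloaddition of an azide to an alkyne.

The azide is a chain of three nitrogens, with a positive formal charge on the middle atom N8 and a negative formal charge on the end atom N1, and N5 is the end that holds the carbon substituent. Each alkyne carbon holds one substituent and no hydrogen. The product is a single molecule, built on a five-membered ring of three nitrogens and two carbons, and it carries no formal charges as drawn. N5-C4 is a new bond, joining the substituted azide nitrogen to the carbon with the trifluoromethyl group. N1-C3 is the other new bond, joining the bare end nitrogen to the carbon with the ester group. Of the two ways the ends of the azide can pair with the ends of the alkyne, the drawing shows this one. No bond is lost between the two sides. N8-N1 is drawn as a double bond on the left and as a ring bond on the right, and C4-C3 is drawn as a triple bond on the left and as a ring bond on the right. In the ring, N5 and C4 are neighbours, which places the methylene group next to the trifluoromethyl group, and the ester group stands on the adjacent atom C3.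

The energies are electronic, in the gas phase; both levels are run on one set of geometries, from B3LYP-D3(BJ)/def2-SVP; each reaction energy is taken between the separate, relaxed molecules of the two sides. From B3LYP-D3(BJ)/def2-SVP to B3LYP-D3(BJ)/def2-TZVP this step's reaction energy goes from -77.8 kcal/mol to -67.6 kcal/mol: the reaction energy shifts by +10.2 kcal/mol. Among the 427 steps counted for this class, the same change of level shifts the reaction energy by +8.2 kcal/mol in the median, by +7.1 kcal/mol to +9.3 kcal/mol in eight of ten; this step is among those counted and lies over that span. With a further step of this class in hand, add 8.2 kcal/mol to the value at B3LYP-D3(BJ)/def2-SVP, and the result estimates its reaction energy at B3LYP-D3(BJ)/def2-TZVP, with a margin of 1.1 kcal/mol, as far as that span reaches from the median; what the margin covers is the shift's spread among the counted steps, not the error of either level. This step by the rule: -77.8 kcal/mol plus 8.2 kcal/mol comes to -69.6 kcal/mol; the value computed at B3LYP-D3(BJ)/def2-TZVP is -67.6 kcal/mol; the difference, 2.0 kcal/mol, is outside the margin.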